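Start with what sits at the reacting atoms in `COC(=O)[C@@:1]12C[C@@H](C)[C@@H:5]([CH:6]=[CH:8]1)[O:2][C:3]2=O>>COC(=O)[C:1]1=[CH:8][CH:6]=[CH:5][C@H](C)C1.O=[C:3]=[O:2]`: C1 carries the methyl ester group, C5 carries one hydrogen, and the carbon next to C5 carries a methyl group. The step drawn here, read from left to right, is a retro-Diels-Alder loss of carbon dioxide from the bicyclic adduct of a 2-pyrone and an alkene. In the reactant, C1 and C5 are the two bridgeheads, joined by three bridges of two atoms each: C8 and C6 with their double bond; C3 and O2; and a methylene on C1 bonded to the methyl-bearing carbon on C5. Any two bridges and the bridgeheads make a six-membered ring. C3 is a carbonyl carbon, bonded to C1 and to the ring oxygen O2. Two bonds break: C1-C3 and C5-O2. O2-C3 rises to a double bond, and C3 leaves with both its oxygens as `O=C=O`. C1-C8 rises to a double bond, C8-C6 drops to a single bond, and C6-C5 rises to a double bond. The ring of `COC(=O)[C:1]1=[CH:8][CH:6]=[CH:5][C@H](C)C1` has six carbons, with C1 and C5 at the two ends of a diene. Every structure stays as optimised in the gas phase; a solvent model changes the energy alone; each barrier stands above the reactant at its lowest located minimum; the barriers told here are electronic energies, all at B3LYP-D3(BJ)/def2-SVP. The barrier of this step is 27.4 kcal/mol in a conductor-like polarizable continuum model of acetonitrile, 27.7 kcal/mol in the SMD (solvation model based on density) continuum model of acetonitrile; that makes a shift of +0.3 kcal/mol. Across the 400 steps counted in this class, the median of the shifts is +0.3 kcal/mol, and +0.1 kcal/mol to +0.4 kcal/mol is the span of eight in ten; this step belongs to those counted and lies within that span. Turning to a further step of this class, its barrier in the conductor-like model of acetonitrile plus 0.3 kcal/mol stands for the one in the SMD model of acetonitrile, plus or minus 0.2 kcal/mol (so far does the span reach from its median); the margin tells how well the one model's barrier can stand in for the other's, nothing on either model's accuracy; with 0.2 kcal/mol of margin on 0.3 kcal/mol, eight cases of ten share the sign of the shift, while its size runs from +0.1 kcal/mol to +0.4 kcal/mol. Put to this step, the rule gives 27.4 kcal/mol plus 0.3 kcal/mol, or 27.7 kcal/mol: to the tenth the barrier computed in the SMD model of acetonitrile; with nothing added the gap would be 0.3 kcal/mol.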